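Bonds to make and break, by atom label, read off `N#C/[CH:6]=[CH:9]/[CH:2]=[CH2:5].CC1(C)CC(C)(C)[C:4]1=[S:3]>>CC1(C)CC(C)(C)[C:4]12[CH2:5][CH:2]=[CH:9][C@@H:6](C#N)[S:3]2`. The step drawn here, read from left to right, is a hetero-Diels-Alder reaction of a diene with a thiocarbonyl compound.

The diene `[CH2:5]=[CH:2]/[CH:9]=[CH:6]/C#N` is an open chain of four carbons with a cyano group on one end: C5 is the terminal methylene, joined to C2, then C9, then C6, and C6 carries the cyano group and one hydrogen. As drawn, C5-C2 and C9-C6 are the double bonds, C2-C9 is the single bond between them, and C9-C6 is drawn trans. The partner `CC1(C)CC(C)(C)[C:4]1=[S:3]` is a four-membered carbon ring: C4 is the ring carbon double-bonded to S3, both ring neighbours of C4 carry two methyl groups each, and the remaining ring atom is a methylene.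

Two bonds form: C5-C4 joins the methylene end of the diene to the thiocarbonyl carbon, and C6-S3 joins the cyano-bearing end to sulfur. Nothing breaks outright. C4-S3 drops to a single bond. C5-C2 drops to a single bond, C9-C6 drops to a single bond, and C2-C9 rises to a double bond.

The product `CC1(C)CC(C)(C)[C:4]12[CH2:5][CH:2]=[CH:9][C@@H:6](C#N)[S:3]2` has a new six-membered ring made of S3, C4, C5, C2, C9 and C6. C4 belongs to both this ring and the four-membered ring. C5 is now a methylene between C4 and C2. C6 bears its hydrogen, the cyano group, S3 and C9, and is drawn with a defined configuration.

The comparison is of electronic energies in the gas phase; by reaction energy is meant the difference between the separate, relaxed molecules of the two sides; the two levels differ in how the energy is computed, not in the structures: the geometries are those of B3LYP-D3(BJ)/def2-SVP. At B3LYP/def2-SVP this step's reaction energy is -11.3 kcal/mol; at B3LYP-D3(BJ)/def2-SVP it is -25.5 kcal/mol: a shift of -14.2 kcal/mol. Within the class, over 160 counted steps, the median shift is -11.5 kcal/mol, with eight of ten between -14.2 kcal/mol and -7.9 kcal/mol; this step, one of those counted, lies at the lower end of that span. As to a further step of the class, the class's rule gives that step's reaction energy at B3LYP-D3(BJ)/def2-SVP as the one at B3LYP/def2-SVP less 11.5 kcal/mol, usually to within 3.6 kcal/mol (how far that span reaches from its median); such a margin covers the move from one level to the other and says nothing of the error left at the second. Applied to this step, the rule turns -11.3 kcal/mol into -22.8 kcal/mol (less 11.5 kcal/mol), against -25.5 kcal/mol at B3LYP-D3(BJ)/def2-SVP, 2.7 kcal/mol away, inside the margin; the rule aside, 14.2 kcal/mol separates the value at B3LYP/def2-SVP from the value at B3LYP-D3(BJ)/def2-SVP.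

How often such an estimate holds was counted on some computed cases of the class; for further cases it may hold less often.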